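`C=[C:2](N)[C:8](=[O:3])/[C:5](O)=[CH:7]\N`

Look for the bonds to be made and broken, C2-C7 and C8-C2, in this reaction: `C=[C:2](N)[C:8](=[O:3])/[C:5](O)=[CH:7]\N>>C=[C:2](N)[CH:7](N)[C:5](O)=[C:8]=[O:3]`. Steps of two public data sets, computed anew, with the same pattern of forming, breaking and order-changing bonds between the same elements make up its class.

What is the reactant? You have an open chain with a ketone at its centre: C8 carries O3 as its carbonyl oxygen and is bonded to C2 and to C5. On one side, C2 bears an amino group and a double bond to a terminal methylene. On the other side, C5 bears a hydroxyl group and a double bond to C7, and C7 bears one hydrogen and a second amino group. Is a ring drawn in either molecule? No: both are open chains, they are isomers, and neither carries a formal charge.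

What has to happen at C2? It leaves C8 and ends up on C7, with its amino group and its methylene still attached. So C8-C2 breaks, and C2-C7 forms. Now count the atoms: C8 and C7 are both bonded to C5, so the group on the move travels from one neighbour of C5 to the other. What about the chain it crosses? C5-C7 drops to a single bond, and C8-C5 rises to a double bond. Does any hydrogen change its place? No: the hydrogen on C7, the hydroxyl group on C5 and both amino groups remain where the reactant has them.

At the saddle point, four of the five labelled atoms, C2, C8, C5 and C7, form a ring, and O3 lies outside it.

What is new in the product? You get a ketene unit, with C5 double-bonded to C8 and C8 double-bonded to O3, and a saturated C7 that bears C2, C5, its amino group and its hydrogen.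

The geometries come from B3LYP-D3(BJ)/def2-SVP; the barriers, electronic energies in the gas phase, count from the minimum at the reactant end of the path. 70.0 kcal/mol at B3LYP/def2-SVP, 69.7 kcal/mol at B3LYP-D3(BJ)/def2-SVP: this step's barrier moves by -0.3 kcal/mol between the two. Of its class 808 steps are computed alike: for them that move has a median of -0.4 kcal/mol, and eight of ten lie between -1.4 kcal/mol and +0.4 kcal/mol: this step lies inside that span. Between B3LYP/def2-SVP and B3LYP-D3(BJ)/def2-SVP the class's median move is small, -0.4 kcal/mol: on a next step of this class computed alike it is the allowance that counts: 1.0 kcal/mol around the barrier at B3LYP/def2-SVP with the median added, as in eight of ten or more of these steps. On this step itself 70.0 kcal/mol with the median added gives 69.6 kcal/mol, 0.1 kcal/mol from the 69.7 kcal/mol at B3LYP-D3(BJ)/def2-SVP: within that allowance; taken as it is, the barrier at B3LYP/def2-SVP misses that at B3LYP-D3(BJ)/def2-SVP by 0.3 kcal/mol; this step is itself among the 808 steps counted.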